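`C[n:8]1[n:1][n:2][c:6](-c2ccccc2C2CC2)[n:4]1`

A: A methyl group sits on N8, and an aryl ring sits on C6 with a cyclopropyl group ortho to that link.

B: What are the neighbours of those two atoms?

A: N8 is bonded to N1 and N4, and C6 is bonded to N2 and N4. The ring has five atoms.

B: Write the step out.

A: Here it is: `C[n:8]1[n:1][n:2][c:6](-c2ccccc2C2CC2)[n:4]1>>C[N-:8][N+:4]#[C:6]c1ccccc1C1CC1.[N:1]#[N:2]`. On the right, N8 carries a formal minus charge, N4 carries a formal plus charge and is triple-bonded to C6, and N1 and N2 stand apart as dinitrogen. As drawn, from left to right, this step is a loss of dinitrogen from a 2,5-disubstituted tetrazole to a nitrile imine.

B: Which bonds break?

A: C6-N2 breaks and N8-N1 breaks.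

B: What would one expect from the structures alone?

A: The forecaster reasoned that the barrier would have to pay for cleaving two ring bonds. It reasoned that little would be gained until the triple bond of dinitrogen was well formed. The forecaster expected the nitrile imine to be a high-energy species and the step to be endothermic. The transition state should then sit late, with both breaking bonds already stretched.

B: And the two breaking bonds?

A: The forecaster expected N8-N1 to lengthen earlier and C6-N2 to lag, since a nitrogen-nitrogen single bond should be weaker than a carbon-nitrogen bond. It argued that the methylated N8 could bear the accumulating charge. The forecaster pictured a single transition state with no intermediate, so the path should run in one stage.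

B: Then to the calculation.

A: What follows is electronic energy at B3LYP-D3(BJ)/def2-SVP in the gas phase wherever nothing else is named, with each barrier counted from the minimum at the reactant end of the path. Bond orders are Wiberg bond orders in the IAO basis.

B: What do C6-N2 and N8-N1 look like on the climb?

A: 49% into the stretch of the path in which the bonds change, the electronic energy at B3LYP-D3(BJ)/def2-SVP in the gas phase stands at 42.0 kcal/mol above the minimum at the reactant end of the path; C6-N2 is 1.78 Å long (bond order 0.58), N8-N1 is 2.06 Å long (0.40).

B: Where does the transition state lie?

A: The transition state comes at 53% of the stretch of the path in which the bonds change. The blind forecast that the transition state would be late holds: the two breaking bonds have made 67% of their change in bond order at the transition state, on average: by that measure (under 40% early, over 60% late) it is late; where it lies on the way, in per cent of the stretch, is another measure.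

B: In what sequence do N8-N1 and C6-N2 change?

A: The blind forecast that N8-N1 would change before C6-N2 along the path has the numbers leaning its way: on the climb they put N8-N1 ahead, though not by enough on every measure for a firm call.

B: How high is the barrier?

A: The calculation gives a 49.1 kcal/mol barrier in electronic energy above the minimum at the reactant end of the path at ωB97M-V/def2-TZVP//B3LYP-D3(BJ)/def2-SVP in the gas phase. Beside it stands a 42.3 kcal/mol barrier in electronic energy above the minimum at the reactant end of the path at B3LYP-D3(BJ)/def2-SVP in the gas phase. The blind forecast of 42.0 kcal/mol for the barrier in electronic energy above the minimum at the reactant end of the path at B3LYP-D3(BJ)/def2-SVP in the gas phase was 0.3 kcal/mol too low, which counts as a hit.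

B: How many stages does the path have?

A: The blind forecast that the path would run in one stage holds: along the path the bonds change in one stage.

B: How do C6-N2 and N8-N1 stand where the stretch ends?

A: 100% into the stretch of the path in which the bonds change, the electronic energy at B3LYP-D3(BJ)/def2-SVP in the gas phase stands at 28.9 kcal/mol above the minimum at the reactant end of the path; C6-N2 is 2.45 Å long (bond order 0.08), N8-N1 is 2.55 Å long (0.08). At 100% of that stretch the path is not yet at its end: the energy there lies 6.9 kcal/mol above the minimum at the product end of the path. The step has a reaction energy of 22.0 kcal/mol in electronic energy between the minima at the two ends of the path at B3LYP-D3(BJ)/def2-SVP in the gas phase.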